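At the saddle point of `C[Si](C)(C)[CH:3]=[N+:9]=[N-:5].C[C:4]#[C:1]C(F)F>>C[Si](C)(C)[C@H:3]1[N:9]=[N:5][C:4](C)=[C:1]1C(F)F`, the reacting atoms form a ring of five: C3, N9, N5, C4 and C1. C3 carries the trimethylsilyl group and one hydrogen, N9 bears the formal positive charge and N5 the formal negative charge. In the alkyne, C4 bears a methyl group and C1 a difluoromethyl group.

Which bonds must change to reach the product? Two bonds form, C3-C1 and N5-C4. C3-N9 drops to a single bond. C1-C4, drawn as a triple bond in the alkyne, is drawn as a double bond in the product. As drawn, from left to right, this step is a 1,3-dipolar cycloaddition of a diazo compound to an alkyne.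

On which structures do the energies rest? The saddle point and the minima on both sides were optimised at B3LYP-D3(BJ)/def2-SVP. The other two levels, B3LYP-D3(BJ)/def2-TZVP and M06-2X/def2-TZVP, are single points on those geometries.

How high is the barrier at each of the three levels? What follows is electronic energy at B3LYP-D3(BJ)/def2-SVP in the gas phase, with each barrier counted from the complex of the two partners, wherever nothing else is named. For this saddle point, the calculation has a barrier that comes to 16.8 kcal/mol above the complex of the two partners, in electronic energy at B3LYP-D3(BJ)/def2-SVP in the gas phase. Keeping the functional and changing the basis set, the same saddle point has a barrier that comes to 18.4 kcal/mol above the complex of the two partners, in electronic energy at B3LYP-D3(BJ)/def2-TZVP//B3LYP-D3(BJ)/def2-SVP in the gas phase. With the functional changed as well, the calculation arrives at a barrier that comes to 20.2 kcal/mol above the complex of the two partners, in electronic energy at M06-2X/def2-TZVP//B3LYP-D3(BJ)/def2-SVP in the gas phase.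

What energy separates the two ends of the path? On the geometry's own level, the step has a reaction energy that comes to -50.8 kcal/mol between the minima at the two ends of the path, in electronic energy at B3LYP-D3(BJ)/def2-SVP in the gas phase. Next comes a reaction energy that comes to -46.6 kcal/mol between the minima at the two ends of the path, in electronic energy at B3LYP-D3(BJ)/def2-TZVP//B3LYP-D3(BJ)/def2-SVP in the gas phase. The third single figure for this step is a reaction energy that comes to -50.4 kcal/mol between the minima at the two ends of the path, in electronic energy at M06-2X/def2-TZVP//B3LYP-D3(BJ)/def2-SVP in the gas phase.

How far does each single-point barrier stand from the barrier on the geometry's own level? For the level that keeps the functional, in electronic energy in the gas phase, the change from B3LYP-D3(BJ)/def2-SVP to B3LYP-D3(BJ)/def2-TZVP//B3LYP-D3(BJ)/def2-SVP raises the barrier, counted from the complex of the two partners, by 1.6 kcal/mol. For the remaining level, in electronic energy in the gas phase, the change from B3LYP-D3(BJ)/def2-SVP to M06-2X/def2-TZVP//B3LYP-D3(BJ)/def2-SVP raises the barrier, counted from the complex of the two partners, by 3.4 kcal/mol.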